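`CS(=O)(=O)[N:8]=[N+:9]=[N-:4].CC[C:6](C=O)=[CH2:5]`

Two bonds have to be made, N8-C6 and N4-C5, and no atom is lost from either partner: `CS(=O)(=O)[N:8]=[N+:9]=[N-:4].CC[C:6](C=O)=[CH2:5]>>CC[C@@:6]1(C=O)[N:8](S(C)(=O)=O)[N:9]=[N:4][CH2:5]1`. Two drawn double bonds pay for them: C6-C5 drops to a single bond, and N8-N9 drops to a single bond.

As drawn, from left to right, this step is a 1,3-dipolar cycloaddition of an azide to an alkene.

Take the azide `CS(=O)(=O)[N:8]=[N+:9]=[N-:4]` as drawn. Its three nitrogens run in a chain, N8, N9, N4. N8 carries the sulfur with its two oxygens and its methyl group, N9 bears the formal plus charge and N4 the formal minus charge. The alkene `[CH2:5]=[C:6](C=O)CC` has a methylene end, C5, and a second carbon, C6, which holds an ethyl group and an aldehyde group. So the sulfur-bearing nitrogen N8 has to reach C6, and the terminal nitrogen N4 has to reach the methylene end C5.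

The product `CC[C@:6]1(C=O)[CH2:5][N:4]=[N:9][N:8]1S(C)(=O)=O` holds a five-membered ring. Going round it from C6 one meets N8, N9, N4 and then C5, which is bonded back to C6. The ring's double bond stands between N9 and N4, and C6 now carries four different groups.

For the numbers that come, here the level is B3LYP-D3(BJ)/def2-SVP in the gas phase, energies are told in electronic energy and a barrier is measured from the complex of the two partners, save where something else is named. Bond orders are Wiberg bond orders in the IAO basis. The path has a single stage.

Watch N8-C6 and N4-C5 along it; in the calculation, the point at 4% of the stretch of the path in which the bonds change has an electronic energy at B3LYP-D3(BJ)/def2-SVP in the gas phase of 10.3 kcal/mol above the complex of the two partners, with 2.52 Å for N8-C6 (bond order 0.05), 2.56 Å for N4-C5 (0.07).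

Where does the transition state lie? 43% of the stretch of the path in which the bonds change lies before the transition state.

How far have N8-C6 and N4-C5 come there? At the transition state the two forming bonds stand, on average, at 35% of their change in bond order; under 40% counts as early and over 60% as late, so it is early; the per cent of the stretch measures something else, the place on the way.

At that saddle point the reacting atoms form a ring of five atoms, and the carbonyl group on C6 stands s-cis, its oxygen on the same side of its bond to C6 as the double bond C6-C5.

How high is the saddle point that joins N8 to C6 and N4 to C5? The computed step carries a barrier of 18.4 kcal/mol above the complex of the two partners, in electronic energy at B3LYP-D3(BJ)/def2-SVP in the gas phase, and beside it a barrier of 22.5 kcal/mol above the complex of the two partners, in electronic energy at ωB97M-V/def2-TZVP//B3LYP-D3(BJ)/def2-SVP in the gas phase.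

Then look again at N8-C6 and N4-C5: the point at 73% of the stretch of the path in which the bonds change has an electronic energy at B3LYP-D3(BJ)/def2-SVP in the gas phase of 7.7 kcal/mol above the complex of the two partners, with 1.95 Å for N8-C6 (bond order 0.57), 1.60 Å for N4-C5 (0.87). From the point at 73% of that stretch the energy has 24.0 kcal/mol yet to fall to the minimum at the product end of the path. The calculation gives a reaction energy that comes to -16.3 kcal/mol between the minima at the two ends of the path, in electronic energy at B3LYP-D3(BJ)/def2-SVP in the gas phase.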